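Bonds have to be made and broken in the reaction `CC(C)=[C:8](N)[CH:7](N)[C-:1]=[NH2+:3]>>CC(C)=[C:8](N)/[C:1]([NH2:3])=[CH:7]/N`: C8-C1 forms and C8-C7 breaks. Sorted by what happens to the bonds, this step stands with steps that start from one molecule, from a public data set, recomputed at one level, in which likewise a carbon-carbon bond forms, a carbon-carbon bond breaks, a carbon-carbon single bond becomes a double bond and a carbon-nitrogen double bond becomes a single bond. The class takes in which changing bonds share an atom and leaves out all else in a structure; in size the members go up to 9 non-hydrogen atoms. The reactant is one open-chain molecule with formal charges on two neighbouring atoms: C1 carries the negative charge and N3, which bears two hydrogens, the positive one, and a double bond joins them as drawn. C1 has no hydrogen, and its remaining bond runs to C7. C7 bears one hydrogen and an amino group and stands between C1 and C8. C8 bears a second amino group and is joined by a double bond to a carbon with two methyl groups. Read along the chain, the heavy atoms of the backbone run C8, C7, C1, N3. In the same step C1-N3 drops to a single bond and C1-C7 rises to a double bond. Three of the four labelled atoms, C8, C7 and C1, form a ring at the saddle point, and N3 lies outside it. The product is neutral, with no formal charges: C1 now bears C8, an amino group at N3 and the double bond to C7, and the backbone runs C8, C1, C7. In this class one molecule passes through the saddle point; level, geometries and harmonic frequencies: B3LYP-D3(BJ)/def2-SVP, gas phase; both barriers count from the minimum at the reactant end of the path. To the electronic barrier is added the change in zero-point energy, the energy that a molecule's vibrations keep even at absolute zero. This step's barrier goes from 25.1 kcal/mol in electronic energy to 23.3 kcal/mol with zero-point energy: by -1.8 kcal/mol. Counted over 114 of the class's steps, the correction has a median of -1.7 kcal/mol; the middle four fifths reach from -2.2 kcal/mol to -1.3 kcal/mol; the step told here lies inside that range. For a further step of the class: its electronic barrier less 1.7 kcal/mol, margin 0.5 kcal/mol: enough in at least four of five counted steps. What the median correction gives here, 23.4 kcal/mol, misses the computed 23.3 kcal/mol by 0.1 kcal/mol: inside the margin.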